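`C/[N:6]=[CH:9]/[C:3](C)=[CH:1]\[O:5][SiH:2](C)C>>C[N:6](/[CH:9]=[C:3](/C)[CH:1]=[O:5])[SiH:2](C)C`

`COC[C:3](/[CH:9]=[N:6]/C)=[CH:1]/[O:5][SiH:2](C)C>>COC/[C:3](=[CH:9]/[N:6](C)[SiH:2](C)C)[CH:1]=[O:5]`

Read from left to right, both reactions drawn here are of one class: each is a 1,5-shift of a silyl group from oxygen to nitrogen.

The single change between the two structures is the group on C3: a methyl group in the methyl member, a methoxymethyl group in the methoxymethyl member. Each reactant is an imine and a silyl enol ether in one molecule. N6 carries a methyl group and is double-bonded to C9, C9 is bonded to C3, C3 is double-bonded to C1, and C1 is bonded to O5. Si2 is bonded to O5 and carries one hydrogen and two methyl groups. In both reactions the N6-Si2 bond forms and the O5-Si2 bond breaks. Along the chain, N6-C9 drops to a single bond, C9-C3 rises to a double bond, C3-C1 drops to a single bond and C1-O5 rises to a double bond. C3 is the middle atom of that chain, two bonds from N6 and two from O5, and it neither gains nor loses a bond to silicon. The methoxymethyl group is attached to C3 through its methylene carbon, which places its ether oxygen two bonds from C3. Each product is an aldehyde at C1 and an enamine whose nitrogen, N6, bears the methyl group and the silyl group.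

Which barrier is the lower is said only for gaps over 1.0 kcal/mol; all barriers here are electronic energies in the gas phase; either member's barrier starts from the reactant at its lowest located minimum; no structure is optimised anew for either level: the geometries are those of B3LYP-D3(BJ)/def2-SVP.

At M06-2X/def2-TZVP the barrier is 8.8 kcal/mol for the methyl member and 4.9 kcal/mol for the methoxymethyl member; the methoxymethyl member's is the lower by 3.9 kcal/mol.

At ωB97M-V/def2-TZVP one finds a barrier of 7.5 kcal/mol for the methyl member and of 4.1 kcal/mol for the methoxymethyl member, a gap of 3.4 kcal/mol with the methoxymethyl member as the lower.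

From M06-2X/def2-TZVP to ωB97M-V/def2-TZVP the methyl member's barrier moves by -1.3 kcal/mol and the methoxymethyl member's by -0.8 kcal/mol; with its sign, as the methoxymethyl member's barrier less the methyl member's, the gap reads -3.9 kcal/mol and then -3.4 kcal/mol: a move of 0.5 kcal/mol.

For the 72 pairs counted in this class, which 62 reactions make up, by size, the median move is 1.3 kcal/mol for a barrier and 0.4 kcal/mol for a gap, and eight gaps of ten move by 0.7 kcal/mol or less; 51 of the pairs have a gap that is called at M06-2X/def2-TZVP: at ωB97M-V/def2-TZVP the order is kept in 50 of these, turned round in none and too close to call in 1; this pair is one of those counted.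

For a further pair of this class, carry the gap over from M06-2X/def2-TZVP to ωB97M-V/def2-TZVP unchanged and allow 0.7 kcal/mol, which covers eight cases of ten; against a gap's 0.4 kcal/mol, a barrier's own median move is 1.3 kcal/mol: twice as much or more; none of these numbers says how accurate either level is.

This pair's gap moves by 0.5 kcal/mol, within the allowance of 0.7 kcal/mol; the methoxymethyl member has the lower barrier at M06-2X/def2-TZVP and at ωB97M-V/def2-TZVP alike: the order holds.

How often such an estimate holds was counted on some computed cases of the class; for further cases it may hold less often.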